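`CC(=O)N(C)[CH2:4][CH2:7][S@:6](C)=[O:5]>>CC(=O)N(C)[CH:4]=[CH2:7].C[S:6][OH:5]`

`COc1ccccc1[CH2:4][CH2:7][S@@:6](C)=[O:5]>>COc1ccccc1[CH:4]=[CH2:7].C[S:6][OH:5]`

The two reactions drawn here belong to one class: read from left to right, each is a sulfoxide syn elimination.

Both reactions share one reacting core: a two-carbon chain of C4 and C7 that ends in a sulfoxide. C7 is a methylene carbon bonded to S6, and S6 carries a methyl group and the oxygen O5. C4 is a methylene carbon bonded to C7; it bears H4 and the group that differs. In each reaction the H4-O5 bond forms, the H4-C4 and C7-S6 bonds break, C4-C7 rises to a double bond, and S6-O5 drops to a single bond. In the acetyl(methyl)amino member, the group on C4 is an amide nitrogen bearing one methyl group and one acetyl group. In the 2-methoxyphenyl member, the group on C4 is a benzene ring, attached through one ring carbon, with a methoxy group on the neighbouring ring carbon. This one change stands directly on C4, a reacting atom that gives up H4. The acetyl(methyl)amino member gives an amide whose nitrogen carries a vinyl group made of C4 and C7; the 2-methoxyphenyl member gives a benzene ring bearing the methoxy group and such a vinyl group. Both also release one small molecule, in which S6 keeps its methyl group and stays bonded to O5, and O5 bears the former H4.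

The kind of energy and the medium stay the same throughout: electronic energy, in the gas phase; a barrier means, for both members, the height above the reactant at its lowest located minimum; the energies at both levels rest on the geometries optimised at B3LYP-D3(BJ)/def2-SVP; at 1.0 kcal/mol or less a gap counts as too close to call. At M06-2X/def2-TZVP one finds a barrier of 40.9 kcal/mol for the acetyl(methyl)amino member and of 34.7 kcal/mol for the 2-methoxyphenyl member: the two lie 6.2 kcal/mol apart, and the 2-methoxyphenyl member has the lower barrier. The barriers at ωB97M-V/def2-TZVP are 42.4 kcal/mol for the acetyl(methyl)amino member and 36.6 kcal/mol for the 2-methoxyphenyl member; the 2-methoxyphenyl member's is the lower by 5.8 kcal/mol. The barriers move by +1.5 kcal/mol for the acetyl(methyl)amino member and by +1.9 kcal/mol for the 2-methoxyphenyl member between M06-2X/def2-TZVP and ωB97M-V/def2-TZVP; the gap, the 2-methoxyphenyl member's barrier less the acetyl(methyl)amino member's, goes from -6.2 kcal/mol to -5.8 kcal/mol: a move of 0.4 kcal/mol. For the 72 pairs counted in this class, which 66 reactions make up, 1.7 kcal/mol is the median size of a barrier's move and 0.1 kcal/mol that of a gap's; eight of ten gaps move by 0.4 kcal/mol or less; of the 55 pairs whose gap is called at M06-2X/def2-TZVP, the order at ωB97M-V/def2-TZVP is the same in 55, the reverse in none and too close to call in none; this pair is among those counted. When a further pair of the class is taken up, carry the gap over from M06-2X/def2-TZVP to ωB97M-V/def2-TZVP unchanged and allow 0.4 kcal/mol, which covers eight cases of ten; a barrier by itself moves by 1.7 kcal/mol in the median, at least twice as far as a gap (0.1 kcal/mol); how true either level is lies outside these numbers. For this pair the gap's move is 0.4 kcal/mol: within the 0.4 kcal/mol that covers eight cases of ten; and the order stands: the lower barrier is the 2-methoxyphenyl member's at M06-2X/def2-TZVP and at ωB97M-V/def2-TZVP.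

How often such an estimate holds was counted on some computed cases of the class; for further cases it may hold less often.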